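The forecaster pictured five atoms in one cyclic array on seeing `COC(=O)C[S:8][O:7][CH2:6][C:4]#[C:2]C(F)(F)F>>COC(=O)C[S@@:8](=[O:7])[C:2](C(F)(F)F)=[C:4]=[CH2:6]`.

As drawn, from left to right, this step is a [2,3]-sigmatropic rearrangement of a propargylic sulfenate to an allenyl sulfoxide.

What do the structures show? On the left, S8 is bonded to O7 and to the methylene of the ester arm, and O7 is joined to the methylene C6. C6 is attached to the alkyne carbon C4, the alkyne runs on to C2, and the trifluoromethyl group stands on C2. On the right, S8 is bonded to C2 and to O7 as a sulfoxide, and C2, C4 and C6 make up an allene with C6 as its methylene end. So C2-S8 forms and C6-O7 breaks. In the same step C4-C6 rises to a double bond, C2-C4 drops to a double bond, and O7-S8 rises to a double bond. The ester group itself takes no part in these changes.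

What should the climb cost? The forecaster reasoned that the trifluoromethyl group should make C2 a better acceptor for the sulfur lone pair. The ester group one carbon from sulfur should lower the nucleophilicity of the sulfur somewhat, and the forecaster judged that effect to be the milder one. The forecaster argued that a cyclic intramolecular shift should keep the free-energy cost down.

What should the saddle point look like? The forecaster reasoned that turning the sulfur-oxygen single bond into the polar sulfoxide linkage should supply a driving force, so the transition state should come early. An early transition state would have a long C2-S8 contact, still well beyond a normal carbon-sulfur bond. The forecaster expected a moderate stretch of C6-O7 since the oxygen should depart while the sulfur is still approaching. A long forming bond and a moderately stretched breaking bond would mark the saddle point as early.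

How high is the climb, then? Energies are given in free energy (harmonic, 1 M) at ωB97M-V/def2-TZVP//B3LYP-D3(BJ)/def2-SVP in the gas phase, unless something else is named, and a barrier is counted from the reactant at its lowest located minimum. On the geometries optimised at B3LYP-D3(BJ)/def2-SVP, the saddle point's and those of the minima on both sides, the barrier in free energy (harmonic, 1 M) above the reactant at its lowest located minimum in the gas phase comes to 17.6 kcal/mol at B3LYP-D3(BJ)/def2-SVP, 16.4 kcal/mol at PBE0-D3(BJ)/def2-SVP, 12.1 kcal/mol at PBE0-D3(BJ)/def2-TZVP, 20.3 kcal/mol at ωB97X-D/6-311+G(d,p) and 16.1 kcal/mol at ωB97M-V/def2-TZVP. The blind forecast of 15.0 kcal/mol for the barrier in free energy (harmonic, 1 M) above the reactant at its lowest located minimum at ωB97M-V/def2-TZVP//B3LYP-D3(BJ)/def2-SVP in the gas phase was 1.1 kcal/mol too low, which counts as a hit.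

Does a surrounding continuum move that climb? Going from the gas phase to the SMD (solvation model based on density) continuum model of acetonitrile at B3LYP-D3(BJ)/def2-SVP, in electronic energy, moves the barrier, counted from the reactant at its lowest located minimum, by 0.4 kcal/mol, which counts as about the same. Going from the gas phase to the SMD (solvation model based on density) continuum model of toluene at B3LYP-D3(BJ)/def2-SVP, in electronic energy, moves the barrier, counted from the reactant at its lowest located minimum, by 0.1 kcal/mol, which counts as about the same.

And the two ends of the step? The balance comes to a reaction energy of -6.7 kcal/mol in free energy (harmonic, 1 M) between the separate, relaxed molecules of the two sides at ωB97M-V/def2-TZVP//B3LYP-D3(BJ)/def2-SVP in the gas phase.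

The question now passes from energies to geometry. The ring of the transition state holds five atoms: C2, C4, C6, O7 and S8. How long is the new contact in that ring? The yardstick is C2-S8 at 1.87 Å at the product end of the path, and next to it stands C2-S8 at 2.09 Å at the transition state. The forecast of 2.45 Å for C2-S8 was 0.36 Å too long.

What of the bond that breaks? The reference here is C6-O7 at 1.43 Å at the reactant end of the path, and beside it stands C6-O7 at 1.77 Å at the transition state. The forecast of 1.85 Å for C6-O7 was 0.08 Å too long, which counts as a hit.

What happens to the charges on the sulfur-oxygen link, whose two atoms stay bonded to each other through the whole step? Bond orders are Wiberg bond orders in the IAO basis and charges are IAO charges, at B3LYP-D3(BJ)/def2-SVP. Sulfur shows a charge of 0.37 e on S8 at the reactant end of the path and then a charge of 0.80 e on S8 at the transition state. Its oxygen partner shows a charge of -0.49 e on O7 at the reactant end of the path and then a charge of -0.63 e on O7 at the transition state.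

How far have the bonds come at the saddle point? The pair drawn as forming and breaking shows C2-S8 with a bond order of 0.55 and C6-O7 with a bond order of 0.56. Their neighbours show C4-C6 with a bond order of 1.36, O7-S8 with a bond order of 1.09 and C2-C4 with a bond order of 2.15. C2-S8 has covered 71% of the way to its product bond order, and C6-O7 has covered 41% of the way to its product bond order. C2-S8 is further along than C6-O7 at the transition state. Along the path the bonds change in one stage. On average the two forming and breaking bonds stand at 56% of their change in bond order at the transition state. The blind forecast that the transition state would be early does not hold: this is a central transition state.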